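`c1csc([C:4]#[N+:5][O-:9])c1.N#C/[CH:7]=[CH:1]/Cl`

Five atoms make up the ring in which the bonds change: C4, N5 and O9 from one partner, C7 and C1 from the other, in the step `c1csc([C:4]#[N+:5][O-:9])c1.N#C/[CH:7]=[CH:1]/Cl>>N#C[C@H:7]1[C:4](c2cccs2)=[N:5][O:9][C@@H:1]1Cl`. The step drawn here, read from left to right, is a 1,3-dipolar cycloaddition of a nitrile oxide to an alkene.

Read from the structures, C4 carries the thiophene ring, C7 the cyano group and C1 the chlorine. Two bonds form, C4-C7 and O9-C1. C7-C1 drops to a single bond, and C4-N5 drops to a double bond. The formal charges on N5 and O9 are gone in the drawn product, and the new ring holds the same five atoms.

One saddle point separates these structures, yet its height can be quoted in several ways. How high is it? From which point is that height counted? What happens to the figure when the geometries stay fixed and the energy method changes? And where does the step end?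

A figure needs its conventions stated: unless the sentence names something else, read every energy as electronic energy at ωB97M-V/def2-TZVP on geometries from B3LYP-D3(BJ)/def2-SVP in the gas phase and every barrier as measured from the separated molecules. The step carries an 11.4 kcal/mol barrier in electronic energy above the separated molecules at ωB97M-V/def2-TZVP//B3LYP-D3(BJ)/def2-SVP in the gas phase.

The separated molecules are one possible zero. The two partners also form a complex, and this minimum at the reactant end of the path is a starting point of its own. The same saddle point also stands as a 19.2 kcal/mol barrier in electronic energy above the complex of the two partners at ωB97M-V/def2-TZVP//B3LYP-D3(BJ)/def2-SVP in the gas phase.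

How far apart do the two zeros lie with the method that produced the geometries? Counted from the complex of the two partners the barrier in electronic energy at B3LYP-D3(BJ)/def2-SVP in the gas phase is 10.2 kcal/mol higher than counted from the separated molecules. The depth of the complex is no sharp number here: in a double-zeta basis close partners borrow each other's basis functions, and that lowers both the complex and the transition state by a few kcal/mol against the separated molecules.

Now the structures stay as they are and only the energy method changes. On the geometries optimised at B3LYP-D3(BJ)/def2-SVP, the saddle point's and those of the minima on both sides, the barrier in electronic energy above the separated molecules in the gas phase comes to 8.4 kcal/mol at B3LYP-D3(BJ)/def2-SVP, 10.0 kcal/mol at PBE0-D3(BJ)/def2-TZVP, 14.7 kcal/mol at ωB97X-D/def2-TZVP and 11.4 kcal/mol at ωB97M-V/def2-TZVP. Two shifts against the method of the geometries can be stated separately. In electronic energy in the gas phase, the change from B3LYP-D3(BJ)/def2-SVP to PBE0-D3(BJ)/def2-TZVP//B3LYP-D3(BJ)/def2-SVP raises the barrier, counted from the separated molecules, by 1.6 kcal/mol. In electronic energy in the gas phase, the change from B3LYP-D3(BJ)/def2-SVP to ωB97X-D/def2-TZVP//B3LYP-D3(BJ)/def2-SVP raises the barrier, counted from the separated molecules, by 6.3 kcal/mol.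

There remains the end of the path, the closed ring. The step has a reaction energy that comes to -29.7 kcal/mol in electronic energy between the minima at the two ends of the path at B3LYP-D3(BJ)/def2-SVP in the gas phase. It also has a reaction energy that comes to -40.6 kcal/mol in electronic energy between the minima at the two ends of the path at ωB97M-V/def2-TZVP//B3LYP-D3(BJ)/def2-SVP in the gas phase.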